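Which bonds change between the two sides of this step, and what sits at the atoms that react?

The step as drawn is `C[C:2]([CH:6]=[CH2:8])=[CH2:3].c1ccc([CH:7]=[S:9])cc1>>C[C:2]1=[CH:6][CH2:8][C@H:7](c2ccccc2)[S:9][CH2:3]1`, with a methyl group on C2 and a phenyl group on C7. As drawn, from left to right, this step is a hetero-Diels-Alder reaction of a diene with a thiocarbonyl compound.

On the left stand two molecules. The diene is a chain of four carbons, C3, C2, C6 and C8, with the double bonds C2-C3 and C8-C6 joined by the single bond C6-C2. Its two ends, C3 and C8, are methylene carbons, and C6 bears one hydrogen. The thiocarbonyl compound has the double bond C7-S9; C7 carries one hydrogen besides its phenyl group, and S9 has no further substituent. On the right stands one molecule, a six-membered ring of five carbons and one sulfur. Two bonds form. The new bond C8-C7 links one end of the diene to the carbon of the thiocarbonyl group, and the new bond C3-S9 links the other end to its sulfur. No pair of atoms bonded on the left is unbonded on the right. C7-S9, C2-C3 and C8-C6 each drops to a single bond, and C6-C2 rises to a double bond. C7 becomes a stereocentre, drawn with one configuration, bearing hydrogen, phenyl, S9 and C8.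

One set of geometries, optimised at B3LYP-D3(BJ)/def2-SVP, serves both levels; reaction energies are differences between the separate, relaxed molecules of the two sides; the comparison is of electronic energies in the gas phase. This step's reaction energy reads -35.9 kcal/mol at B3LYP-D3(BJ)/def2-SVP and -39.9 kcal/mol at ωB97M-V/def2-TZVP: a shift of -4.0 kcal/mol. Among the 160 steps counted for this class, the same change of level shifts the reaction energy by -3.8 kcal/mol in the median, by -5.9 kcal/mol to -1.6 kcal/mol in eight of ten; this step, one of those counted, lies inside that span. As to a further step of the class, take 3.8 kcal/mol off the value at B3LYP-D3(BJ)/def2-SVP, and the result estimates that step's reaction energy at ωB97M-V/def2-TZVP, allowing 2.2 kcal/mol (how far that span reaches from its median); such a margin covers the move from one level to the other and says nothing of the error left at the second; the margin, 2.2 kcal/mol, is more than half of the median's 3.8 kcal/mol: the rule tells which way the reaction energy shifts rather than by how much. For this step the rule yields -35.9 kcal/mol less 3.8 kcal/mol, that is -39.7 kcal/mol, where ωB97M-V/def2-TZVP gives -39.9 kcal/mol, a gap of 0.2 kcal/mol, inside the margin; taken over unchanged, the value at B3LYP-D3(BJ)/def2-SVP would lie 4.0 kcal/mol from the one at ωB97M-V/def2-TZVP.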